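The forecaster thought of two coupled events on seeing the structures. The reaction as drawn is `C[C:1](C)=[CH:2][C:4](C)(C)C.[O:8]=[CH2:9]>>C[C:1](C)([CH:2]1[O:8][CH2:9]1)[C:4](C)(C)C`. Partner A is `C[C:1](C)=[CH:2][C:4](C)(C)C`, which bears C1, C2 and C4, and partner B is `[CH2:9]=[O:8]`, which bears O8 and C9.

What must change in the drawing? In partner A, C1 bears two methyl groups and is doubly bonded to C2. C2 bears one hydrogen and the tert-butyl group, which is attached through C4. Partner B is a carbonyl group with O8 on C9. Three bonds form and one breaks: C1-C4 forms, C2-C9 forms, C2-O8 forms, and C4-C2 breaks. C1-C2 drops to a single bond, and C9-O8 drops to a single bond. The tert-butyl group ends up on C1, and C2, C9 and O8 make up an epoxide ring.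

What would all this cost? The forecaster reasoned that the shift of the tert-butyl group alone would turn the alkene into a carbene at C2. The forecaster judged that change to be very unfavourable. The forecaster expected partner B to trap that carbene in the same motion. The forecaster mistakenly thought that a tert-butyl group would be a poor migrator, though it is among the best alkyl groups at shifting to an electron-poor atom. The forecaster reasoned that the alkyl shift across the double bond would be the governing cost. Attack by partner B should lower the price relative to a free carbene. The forecaster argued that the transition state would still need substantial carbene character at C2 before O8 and C9 could bond effectively. The forecaster inferred a figure for the barrier from that cost.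

Where on the path would the saddle point lie? The forecaster reasoned that a concerted motion should place the transition state near the middle. The forecaster pictured C4-C2 clearly stretched at that point. The forming C2-C9 was expected to be still rather long there.

How high is the climb? The level is B3LYP-D3(BJ)/def2-SVP in the gas phase and the energies are given in electronic energy, unless something else is named; a barrier is counted from the separated molecules. The calculation gives a 68.7 kcal/mol barrier in electronic energy above the separated molecules at M06-2X/def2-TZVP//B3LYP-D3(BJ)/def2-SVP in the gas phase. Beside it stands a 69.0 kcal/mol barrier in electronic energy above the separated molecules at ωB97M-V/def2-TZVP//B3LYP-D3(BJ)/def2-SVP in the gas phase. The third value is a 68.8 kcal/mol barrier in electronic energy above the separated molecules at B3LYP-D3(BJ)/def2-SVP in the gas phase. The blind forecast of 65.0 kcal/mol for the barrier in electronic energy above the separated molecules at B3LYP-D3(BJ)/def2-SVP in the gas phase lies 3.8 kcal/mol under the calculated value.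

What does the climb ask of each partner? The electronic distortion energy of partner A at B3LYP-D3(BJ)/def2-SVP in the gas phase, 88.0 kcal/mol, is larger than that of partner B, 26.7 kcal/mol. Against this stands an electronic interaction energy of -46.0 kcal/mol between the two distorted partners at the transition state at B3LYP-D3(BJ)/def2-SVP in the gas phase.

What does the saddle point look like? The structure has a single imaginary frequency of 503i cm-1. Of the stretching of the four forming and breaking bonds in the imaginary mode, C4-C2 makes up 54%, and of the stretching of the four forming and breaking bonds in the imaginary mode, C2-O8 makes up 34%. The bond that breaks shows a C4-C2 distance of 1.53 Å at the reactant end of the path and a C4-C2 distance of 1.92 Å at the transition state. The forecast of 2.10 Å for C4-C2 is 0.18 Å longer than the calculated value. The bond from C2 to C9 comes next. For C2-C9 the path holds a C2-C9 distance of 1.47 Å at the product end of the path and a C2-C9 distance of 1.55 Å at the transition state. The forecast of 2.05 Å for C2-C9 is 0.50 Å longer than the calculated value. The other two new bonds stand at a C1-C4 distance of 2.22 Å and a C2-O8 distance of 2.17 Å.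

Which way does charge run between the partners? Charges are IAO charges and bond orders are Wiberg bond orders in the IAO basis. The gap from the HOMO of partner A to the LUMO of partner B at B3LYP-D3(BJ)/def2-SVP, 5.1 eV, is smaller than the gap from the HOMO of partner B to the LUMO of partner A at B3LYP-D3(BJ)/def2-SVP, 7.9 eV. Partner A has given up 0.56 e of charge at the transition state. On O8 the calculation places -0.36 e on O8 at the reactant end of the path and -0.68 e on O8 at the transition state. On C1 the charges are 0.03 e on C1 at the reactant end of the path and 0.19 e on C1 at the transition state.

How far has each bond come? Taking the bonds by label, C2-C9 stands at 90% of its change in bond order. C4-C2 stands at 50% of its change in bond order. C1-C4 stands at 35% of its change in bond order, and C2-O8 stands at 23% of its change in bond order. On average the four forming and breaking bonds stand at 50% of their change in bond order. The step has a synchronicity of 0.73 at the transition state. The position of the saddle point on the path is the remaining question. The blind forecast that the transition state would be central holds: the transition state is central.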